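`Cl[C:9]1=[CH:7][CH:6]=[CH:4]C1.CC(=O)OC[CH:5]=[O:2]`

How much does the barrier of this step depend on the level of theory?

Start with the ring of six atoms in which the bonds change at the saddle point, C9, C7, C6, C4, O2 and C5, and with the reaction that holds them: `Cl[C:9]1=[CH:7][CH:6]=[CH:4]C1.CC(=O)OC[CH:5]=[O:2]>>CC(=O)OC[C@@H:5]1[C@:9]2(Cl)C[C@@H:4]([CH:6]=[CH:7]2)[O:2]1`. The step drawn here, read from left to right, is a hetero-Diels-Alder reaction of a diene with a heterodienophile.

Let us read the two partners slowly. The diene `Cl[C:9]1=[CH:7][CH:6]=[CH:4]C1` is a five-membered ring, with chlorine on C9, double bonds at C9-C7 and C6-C4, and one methylene carbon linking C4 and C9. The heterodienophile `CC(=O)OC[CH:5]=[O:2]` brings the carbon-oxygen double bond C5-O2, with the acetoxymethyl group on C5. Walk round the ring and the changes can be read off the drawing. C9-C5 forms, and C4-O2 forms. C9-C7 drops to a single bond, C6-C4 drops to a single bond, C5-O2 drops to a single bond, and C7-C6 rises to a double bond. That leaves the product `CC(=O)OC[C@H:5]1[O:2][C@@H:4]2[CH:6]=[CH:7][C@@:9]1(Cl)C2`, where the methylene carbon stands as a bridge between C9 and C4, chlorine stays on C9, and the acetoxymethyl group stays on C5.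

The saddle point is the exo one, with the acetoxymethyl group as the reference. It and the minima on both sides were optimised at B3LYP-D3(BJ)/def2-SVP, and each other level in this answer is a single point on those geometries. Three questions are open now. What does each of the other levels do to the barrier, and in which direction? How high is the barrier at each level? And what is the reaction energy at each?

What follows is electronic energy at B3LYP-D3(BJ)/def2-SVP in the gas phase, with each barrier counted from the separated molecules, wherever nothing else is named.

Take the shifts one at a time. For the first of the three single points, in electronic energy in the gas phase, the change from B3LYP-D3(BJ)/def2-SVP to M06-2X/6-31G(d)//B3LYP-D3(BJ)/def2-SVP raises the barrier, counted from the separated molecules, by 2.3 kcal/mol. For the second single point on the same structures, in electronic energy in the gas phase, the change from B3LYP-D3(BJ)/def2-SVP to PBE0-D3(BJ)/def2-TZVP//B3LYP-D3(BJ)/def2-SVP raises the barrier, counted from the separated molecules, by 2.2 kcal/mol. The third single point completes the shifts: in electronic energy in the gas phase, the change from B3LYP-D3(BJ)/def2-SVP to ωB97X-D/def2-SVP//B3LYP-D3(BJ)/def2-SVP raises the barrier, counted from the separated molecules, by 3.5 kcal/mol.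

Now for the barriers themselves, in the same order. The climb to the exo saddle point comes out as a 15.4 kcal/mol barrier at B3LYP-D3(BJ)/def2-SVP in the gas phase, in electronic energy, above the separated molecules. The first single point puts it at a 17.7 kcal/mol barrier at M06-2X/6-31G(d)//B3LYP-D3(BJ)/def2-SVP in the gas phase, in electronic energy, above the separated molecules. With the second single point, the climb stands at a 17.6 kcal/mol barrier at PBE0-D3(BJ)/def2-TZVP//B3LYP-D3(BJ)/def2-SVP in the gas phase, in electronic energy, above the separated molecules. The third single point leaves us with an 18.9 kcal/mol barrier at ωB97X-D/def2-SVP//B3LYP-D3(BJ)/def2-SVP in the gas phase, in electronic energy, above the separated molecules.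

The same four levels also price the whole step, from the two reactants to the bridged product. On the optimised minima, the calculation finds a -11.6 kcal/mol reaction energy at B3LYP-D3(BJ)/def2-SVP in the gas phase, in electronic energy, between the separate, relaxed molecules of the two sides. The first single point brings a -18.3 kcal/mol reaction energy at M06-2X/6-31G(d)//B3LYP-D3(BJ)/def2-SVP in the gas phase, in electronic energy, between the separate, relaxed molecules of the two sides. From the second comes a -13.5 kcal/mol reaction energy at PBE0-D3(BJ)/def2-TZVP//B3LYP-D3(BJ)/def2-SVP in the gas phase, in electronic energy, between the separate, relaxed molecules of the two sides. The third single point ends the series with a -15.7 kcal/mol reaction energy at ωB97X-D/def2-SVP//B3LYP-D3(BJ)/def2-SVP in the gas phase, in electronic energy, between the separate, relaxed molecules of the two sides.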